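I start with what the forecaster could see. It saw the structures, the bonds that change, the level and the medium. It saw no number of the calculation, no length and no energy.

The reaction as drawn is `C[CH:5](C)[CH2:9][N:3](N)[CH3:7]>>N[N+:3](=[CH2:7])[CH2-:9].C[CH2:5]C`.

I read the left side atom by atom. N3 carries three groups: an amino group, the methyl carbon C7 and the methylene carbon C9. C9 is joined to C5. C5 bears two methyl groups. H7 sits on C7.

Now the right side. C5-C9 breaks. C7-H7 breaks. C5-H7 forms. C5 leaves with its two methyl groups and H7 as `C[CH2:5]C`, a neutral molecule. What stays behind is `[CH2:7]=[N+:3]([CH2-:9])N`. There N3 carries a formal plus and C9 a formal minus. C7-N3 rises to a double bond. The reacting atoms H7, C7, N3, C9 and C5 form a ring of five atoms.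

The forecaster reasoned that the negative charge on C9 would have no accepting group to hold it. It expected the charge-separated product to sit above the neutral reactant, so the step should be strongly uphill. It reasoned that the barrier would have to cover that climb plus the cost of the tight ring. It concluded that the transition state should look like the products. It expected a late transition state. C5-C9 should be largely broken there. H7 should already stand closer to C5 than to C7, with C5-H7 short and C7-H7 stretched.

Now I turn to the calculation. Energies are given in electronic energy at M06-2X/def2-TZVP//B3LYP-D3(BJ)/def2-SVP in the gas phase, unless something else is named, and a barrier is counted from the minimum at the reactant end of the path. I take the two ends of the path and find a reaction energy in electronic energy between the minima at the two ends of the path at M06-2X/def2-TZVP//B3LYP-D3(BJ)/def2-SVP in the gas phase that comes to 47.3 kcal/mol. The saddle point comes with a barrier of 89.2 kcal/mol in electronic energy above the minimum at the reactant end of the path at M06-2X/def2-TZVP//B3LYP-D3(BJ)/def2-SVP in the gas phase. The blind forecast of 88.0 kcal/mol for the barrier in electronic energy above the minimum at the reactant end of the path at M06-2X/def2-TZVP//B3LYP-D3(BJ)/def2-SVP in the gas phase came out 1.2 kcal/mol too low, which counts as a hit.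

How many stages are there? The path runs in one stage.

I go to the geometry, and to the carbon that gives up the hydrogen. The reactant end has a C7-H7 distance of 1.11 Å at the reactant end of the path, and the optimised saddle point has a C7-H7 distance of 1.29 Å at the transition state. The forecast of 1.50 Å for C7-H7 came out 0.21 Å too long.

Now the carbon that takes up H7. The product end has a C5-H7 distance of 1.10 Å at the product end of the path, and the saddle point has a C5-H7 distance of 1.53 Å at the transition state. The forecast of 1.30 Å for C5-H7 came out 0.23 Å too short.

Then the breaking bond. The reactant end has a C5-C9 distance of 1.55 Å at the reactant end of the path, and the saddle point has a C5-C9 distance of 2.70 Å at the transition state.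

I want bond orders and charges now, and bond orders are Wiberg bond orders in the IAO basis and charges are IAO charges, at B3LYP-D3(BJ)/def2-SVP. The saddle point carries a C5-H7 bond order of 0.37 at the transition state, a C5-C9 bond order of 0.34 and a C7-H7 bond order of 0.58. Around N3 I find a C9-N3 bond order of 1.35 and a C7-N3 bond order of 1.11.

On to the charges. At C9 the reactant end has a charge of -0.14 e on C9 at the reactant end of the path, and the saddle point has a charge of -0.28 e on C9 at the transition state. At C5 the same two points give a charge of -0.09 e on C5 at the reactant end of the path and a charge of -0.24 e on C5 at the transition state.

How far has each bond come? C5-H7 has made 39% of its change in bond order, and C7-H7 has made 39% of its change in bond order. C5-C9 has made 65% of its change in bond order. At the transition state, C7-H7 is less advanced than C5-C9. On average the three forming and breaking bonds stand at 48% of their change in bond order at the transition state, with a synchronicity of 0.82 at the transition state. The blind forecast that the transition state would be late does not hold: this is a central transition state.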